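`[N-:7]=[N+:6]=[O:9].FC(F)(F)c1ccc([C:5]#[CH:3])cc1`

O9-C5 and N7-C3 are the bonds to make in `[N-:7]=[N+:6]=[O:9].FC(F)(F)c1ccc([C:5]#[CH:3])cc1>>FC(F)(F)c1ccc(-[c:5]2[o:9][n:6][n:7][cH:3]2)cc1`: how high is the barrier of this step, and what margin do I keep on a further step of its class?

The step drawn here, read from left to right, is a 1,3-dipolar cycloaddition of nitrous oxide to an alkyne.

Two bonds form, O9-C5 and N7-C3, and none breaks outright. Take the partners in turn. `[N-:7]=[N+:6]=[O:9]` is a chain of three atoms, N7, N6 and O9, with N6 in the middle. N7 is the end with the formal negative charge, N6 bears the formal positive charge, O9 is the uncharged end, and a double bond is drawn on each side of N6. `[CH:3]#[C:5]c1ccc(C(F)(F)F)cc1` is a terminal alkyne, with C5 and C3 joined by the triple bond. C3 is the end carbon and bears one hydrogen. C5 bears a benzene ring, and that ring carries a trifluoromethyl group at the position opposite C5. O9 goes to the carbon with the benzene ring, and N7 goes to the carbon with the hydrogen.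

The product holds a new five-membered ring of C5, O9, N6, N7 and C3, and the formal charges are gone. O9 now bears C5 and N6, N7 bears N6 and C3, and C5-C3 is a bond of the new ring in place of the triple bond.

Harmonic frequencies, geometries and energies all come from B3LYP-D3(BJ)/def2-SVP, gas phase; both barriers are heights above the separated molecules; throughout this class two molecules meet at the saddle point. The energy that vibrations keep at absolute zero, the zero-point energy, differs between starting point and saddle point: that difference is added to the electronic barrier. This step's barrier: 23.4 kcal/mol in electronic energy, 23.9 kcal/mol with zero-point energy; the correction is +0.5 kcal/mol. In the 119 steps counted for this class the median correction is +0.6 kcal/mol, four in five from +0.5 kcal/mol to +0.7 kcal/mol; this step's correction lies at the lower end of that range. With 0.6 kcal/mol added, the electronic barrier met the barrier with zero-point energy within 0.1 kcal/mol in at least four of five counted steps; the same serves for a further step of the class. Here: 23.4 kcal/mol plus 0.6 kcal/mol makes 24.0 kcal/mol, against 23.9 kcal/mol computed: 0.1 kcal/mol apart, inside the margin.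

How often such an estimate holds was counted on some computed cases of the class; for further cases it may hold less often.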